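Start with the drawing. In `FC(F)(F)[C:9]#[CH:8].C[B:2](C)[Cl:5]>>C[B:2](C)/[C:9](C(F)(F)F)=[CH:8]\[Cl:5]` the alkyne carries a trifluoromethyl group on C9 and a hydrogen on C8, while B2 carries two methyl groups and Cl5. The step drawn here, read from left to right, is a haloboration of an alkyne, boron and the halogen adding to one side over four centres. C9-B2 forms, C8-Cl5 forms and B2-Cl5 breaks.

From these structures the forecaster reasoned that boron would reach for the pi cloud of the alkyne in a single concerted event. It thought the two methyl groups would weaken the pull of boron on the alkyne. The forecaster argued that the trifluoromethyl group would make the triple bond a poor donor toward boron, and that this should raise the barrier. The forecaster reasoned that the whole step would trade one pi bond and the boron-chlorine bond for a boron-carbon bond and a carbon-chlorine bond. Turning a pi bond into sigma bonds should pay, and conjugation in the product should add to that. The loss of the strong boron-chlorine bond should take back part of that gain, so the step was expected to run downhill.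

Now for the calculation. The level is ωB97M-V/def2-TZVP//B3LYP-D3(BJ)/def2-SVP in the gas phase and the energies are given in electronic energy, unless something else is named; a barrier is counted from the separated molecules. The step faces a barrier in electronic energy above the separated molecules at ωB97M-V/def2-TZVP//B3LYP-D3(BJ)/def2-SVP in the gas phase that comes to 19.7 kcal/mol. The blind forecast of 24.0 kcal/mol for the barrier in electronic energy above the separated molecules at ωB97M-V/def2-TZVP//B3LYP-D3(BJ)/def2-SVP in the gas phase came out 4.3 kcal/mol too high.

The two partners can also settle into a complex first, and the count can start there. From that starting point the step shows a barrier in electronic energy above the complex of the two partners at ωB97M-V/def2-TZVP//B3LYP-D3(BJ)/def2-SVP in the gas phase that comes to 23.3 kcal/mol. The gap between the two zeros can also be read for the method that built the geometries. Counted from the complex of the two partners the barrier in electronic energy at B3LYP-D3(BJ)/def2-SVP in the gas phase is 5.9 kcal/mol higher than counted from the separated molecules. The depth of the complex is no sharp number here: in a double-zeta basis close partners borrow each other's basis functions, and that lowers both the complex and the transition state by a few kcal/mol against the separated molecules.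

Next, the structures stay as they are and only the method changes. With the saddle point and the minima on both sides kept as optimised at B3LYP-D3(BJ)/def2-SVP, the barrier in electronic energy above the separated molecules in the gas phase comes to 15.9 kcal/mol at B3LYP-D3(BJ)/def2-SVP, 15.2 kcal/mol at B3LYP-D3(BJ)/6-31G(d), 17.5 kcal/mol at M06-2X/6-31G(d), 12.9 kcal/mol at PBE0-D3(BJ)/def2-SVP and 19.7 kcal/mol at ωB97M-V/def2-TZVP. Each method can now be compared with the one that built the geometries. First, set against B3LYP-D3(BJ)/def2-SVP, B3LYP-D3(BJ)/6-31G(d)//B3LYP-D3(BJ)/def2-SVP moves the barrier, counted from the separated molecules, by 0.7 kcal/mol, which counts as about the same, both in electronic energy in the gas phase. Then, set against B3LYP-D3(BJ)/def2-SVP, M06-2X/6-31G(d)//B3LYP-D3(BJ)/def2-SVP raises the barrier, counted from the separated molecules, by 1.6 kcal/mol, both in electronic energy in the gas phase. Finally, set against B3LYP-D3(BJ)/def2-SVP, PBE0-D3(BJ)/def2-SVP//B3LYP-D3(BJ)/def2-SVP lowers the barrier, counted from the separated molecules, by 3.0 kcal/mol, both in electronic energy in the gas phase.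

Where does the step lead? The path closes with a reaction energy in electronic energy between the minima at the two ends of the path at ωB97M-V/def2-TZVP//B3LYP-D3(BJ)/def2-SVP in the gas phase that comes to -15.2 kcal/mol. The step also has a reaction energy in electronic energy between the minima at the two ends of the path at B3LYP-D3(BJ)/def2-SVP in the gas phase that comes to -16.8 kcal/mol. The overall balance is a reaction energy in electronic energy between the separate, relaxed molecules of the two sides at ωB97M-V/def2-TZVP//B3LYP-D3(BJ)/def2-SVP in the gas phase that comes to -19.1 kcal/mol. The blind forecast of -18.0 kcal/mol for the reaction energy in electronic energy between the separate, relaxed molecules of the two sides at ωB97M-V/def2-TZVP//B3LYP-D3(BJ)/def2-SVP in the gas phase came out 1.1 kcal/mol too high, which counts as a hit.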